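How high is the barrier of this step, and how far does that number differ from one level of theory to another?

Let us begin with the drawing: `CN=[C:7]=[N:2]C.c1ccc([C:6](=[O:4])[OH:1])nc1>>C/N=[C:7](/[NH:2]C)[O:4][C:6](c1ccccn1)=[O:1]`. C7 is the carbon between the two nitrogens of the left-hand molecule, doubly bonded to each of them, and N2 and the other nitrogen each carry a methyl group. C7 carries no other group. In the second molecule C6 carries O4 as its carbonyl oxygen and O1 with H1 on it, and C6 itself is bonded to a ring carbon right beside the ring nitrogen. As drawn, from left to right, this step is an addition of a carboxylic acid to a carbodiimide over a ring of six, giving the O-acylisourea.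

Now read off what must change. Two bonds form and one breaks: C7-O4 forms, N2-H1 forms, O1-H1 breaks. Comparing the two sides of the drawing, C6-O1 rises to a double bond, O4-C6 drops to a single bond and N2-C7 drops to a single bond. So the oxygen that was the carbonyl oxygen ends up on C7, and the oxygen that held the hydrogen ends up as the new carbonyl oxygen.

The saddle point of this step and the minima on both sides were optimised at B3LYP-D3(BJ)/def2-SVP; every other level here is a single point on those geometries. How high does the saddle point lie at the level of the geometry?

Barriers are counted from the separated molecules; unless something else is named they are given in electronic energy, in the gas phase, at B3LYP-D3(BJ)/def2-SVP. For the saddle point, the calculation arrives at a barrier in electronic energy above the separated molecules at B3LYP-D3(BJ)/def2-SVP in the gas phase that comes to 0.3 kcal/mol. For the step from end to end there is a reaction energy in electronic energy between the separate, relaxed molecules of the two sides at B3LYP-D3(BJ)/def2-SVP in the gas phase that comes to -21.4 kcal/mol.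

There is a second starting point, the complex of the two partners. Taken from there, the calculation has a barrier in electronic energy above the complex of the two partners at B3LYP-D3(BJ)/def2-SVP in the gas phase that comes to 13.8 kcal/mol. Counted from the complex of the two partners the barrier in electronic energy at B3LYP-D3(BJ)/def2-SVP in the gas phase is 13.5 kcal/mol higher than counted from the separated molecules. Keep basis-set superposition in mind: with a double-zeta basis, partners that sit close use each other's basis functions, so the complex and the saddle point both come out a few kcal/mol too low relative to the separated molecules.

What do the other levels give for this saddle point? Take them one basis set after another, then one functional after another.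

With the basis set changed, the saddle point has a barrier in electronic energy above the separated molecules at B3LYP-D3(BJ)/def2-TZVP//B3LYP-D3(BJ)/def2-SVP in the gas phase that comes to 5.1 kcal/mol. The whole step here comes with a reaction energy in electronic energy between the separate, relaxed molecules of the two sides at B3LYP-D3(BJ)/def2-TZVP//B3LYP-D3(BJ)/def2-SVP in the gas phase that comes to -14.9 kcal/mol. Going from B3LYP-D3(BJ)/def2-SVP to B3LYP-D3(BJ)/def2-TZVP//B3LYP-D3(BJ)/def2-SVP, in electronic energy in the gas phase, raises the barrier, counted from the separated molecules, by 4.8 kcal/mol.

The last level changes the functional and keeps that basis set. Its saddle point has a barrier in electronic energy above the separated molecules at PBE0-D3(BJ)/def2-TZVP//B3LYP-D3(BJ)/def2-SVP in the gas phase that comes to 4.2 kcal/mol. For the whole step it has a reaction energy in electronic energy between the separate, relaxed molecules of the two sides at PBE0-D3(BJ)/def2-TZVP//B3LYP-D3(BJ)/def2-SVP in the gas phase that comes to -19.3 kcal/mol. Going from B3LYP-D3(BJ)/def2-SVP to PBE0-D3(BJ)/def2-TZVP//B3LYP-D3(BJ)/def2-SVP, in electronic energy in the gas phase, raises the barrier, counted from the separated molecules, by 3.9 kcal/mol.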